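In `C1CC1[N+:8]([BH3-:1])=[CH2:4]>>C1CC1[N:8]([BH2:1])[CH3:4]`, the H1-C4 bond forms. The B1-H1 bond breaks. As drawn, from left to right, this step is a hydride shift from boron to carbon in the Lewis adduct of a borane and an imine. The step starts from the Lewis adduct of the borane and the imine, and the B-N bond stays; the saddle point and the path are computed here for that adduct alone, in the gas phase. In the reactant, N8 carries a formal positive charge and B1 a formal negative charge. B1 bears three hydrogens, H1 among them, and its one further bond goes to N8. C4 bears two hydrogens and is double-bonded to N8. The third substituent on N8 is a cyclopropyl group, joined through a ring carbon that bears one hydrogen. In the product, C4 is a methyl carbon and B1 bears two hydrogens. The C4-N8 bond drops to a single bond. Neither formal charge appears in the product as drawn, with N8 and B1 both neutral. Barriers are told in electronic energy, at B3LYP-D3(BJ)/def2-SVP; barriers are heights above the reactant at its lowest located minimum; nothing was optimised in a solvent model: the gas-phase geometries are kept, and the energy in such a model is computed on them as they are. This step's barrier stands at 31.1 kcal/mol in the gas phase and at 33.0 kcal/mol in a conductor-like polarizable continuum model of acetonitrile, a shift of +1.9 kcal/mol with the change of medium. Across the 108 steps counted in this class, the median of the shifts is +2.7 kcal/mol, and +1.9 kcal/mol to +3.3 kcal/mol is the span of eight in ten; this step belongs to those counted and lies at the lower edge of that span. Should a further step of the class come up, the class's rule gives that step's barrier in the conductor-like model of acetonitrile as the one in the gas phase plus 2.7 kcal/mol; the margin on that is 0.8 kcal/mol, the span's greatest distance from the median; what the margin covers is the shift's spread among the counted steps, not a model's error. Worked through for this step, 31.1 kcal/mol plus 2.7 kcal/mol equals 33.8 kcal/mol; computed in the conductor-like model of acetonitrile, the barrier is 33.0 kcal/mol, a distance of 0.8 kcal/mol, inside the margin; the barrier in the gas phase, left as it is, lies 1.9 kcal/mol from the value computed in the conductor-like model of acetonitrile.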